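`NCC=[CH2:5].O=[C:1]=[NH:7]`

The bonds to make and break run between C1, C5, N7 and H5: `NCC=[CH2:5].O=[C:1]=[NH:7]>>NC/C=[CH:5]/[C:1](=O)[NH2:7]`. The steps of one class all share one pattern of changing bonds between the same elements; in this step a carbon-carbon bond forms, a hydrogen-nitrogen bond forms, a carbon-hydrogen bond breaks and a carbon-nitrogen double bond becomes a single bond; the members are steps that start from two molecules, taken from a public data set and computed anew. Of a structure only the changing bonds, and which of them have an atom in common, decide on membership; 10 non-hydrogen atoms is the largest member's size.

What are the two molecules? One is allylamine, `[CH2:5]=CCN`: a chain of three carbons with an amino group at one end and a carbon-carbon double bond at the other. Its terminal carbon C5 is a methylene end that carries H5 and one further hydrogen, and its double bond joins it to the next carbon of the chain. The partner is isocyanic acid, `[NH:7]=[C:1]=O`: C1 stands between an oxygen and N7, with a double bond to each, and N7 bears one hydrogen.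

Which atoms change partners? H5 passes from C5 to N7: C5-H5 breaks and N7-H5 forms. In the same step C1-C5 forms and C1-N7 drops to a single bond. At the saddle point C1, C5, H5 and N7 form a ring of four atoms.

What is new in the product, `NC/C=[CH:5]/[C:1]([NH2:7])=O`? C5 now bears C1 in place of H5, C1 is the carbon of a primary amide group, and N7 bears two hydrogens, the former H5 among them.

Both barriers are electronic energies in the gas phase, counted from the separated molecules, on geometries from B3LYP-D3(BJ)/def2-SVP. The barrier of this step: 52.9 kcal/mol at B3LYP-D3(BJ)/def2-SVP; 59.5 kcal/mol at ωB97M-V/def2-TZVP; the move, +6.6 kcal/mol. For that change the class's median is +3.7 kcal/mol over 76 steps computed alike; eight of ten lie between +1.5 kcal/mol and +6.8 kcal/mol; this step lies inside that span. What carries over to a next step computed alike is the barrier at B3LYP-D3(BJ)/def2-SVP plus the class's median, with an allowance of 3.1 kcal/mol, as an estimate of the barrier at ωB97M-V/def2-TZVP: in the class itself that held for eight of ten or more of the steps. Taken as it is, this step's barrier at B3LYP-D3(BJ)/def2-SVP misses the one at ωB97M-V/def2-TZVP by 6.6 kcal/mol; adding the median gives 56.6 kcal/mol and leaves 2.9 kcal/mol: within the allowance. This step is itself among the 76 steps counted.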